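Where along its path does the saddle point of this step lie: `COC(=O)c1ccc([C@H:1]2O[CH2:3][CH:2]=[CH:7]2)cc1>>COC(=O)c1ccc(-[c:1]2o[cH:3][cH:2][cH:7]2)cc1.[H][H]`?

Start with the bonds that have to be made and broken. H1-H3 forms, H1-C1 breaks and C3-H3 breaks: that is one new bond and two lost. H1 and H3 both begin on the ring and end up joined to each other in `[H][H]`.

Now the molecules themselves. The reactant, `COC(=O)c1ccc([C@@H]2C=CCO2)cc1`, holds a five-membered ring of four carbons and one oxygen, with one carbon-carbon double bond in it. The organic product, `COC(=O)c1ccc(-c2ccco2)cc1`, is a furan that carries a benzene ring. As drawn, from left to right, this step is a loss of dihydrogen from a five-membered ring (a 1,4-elimination across the ring).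

Let us walk round the ring of the reactant and see what each reacting atom bears. C1 is joined to the ring oxygen, to C7, to H1 and to a benzene ring. Those four neighbours are all different, so C1 is a stereocentre. The benzene ring carries a methyl ester group para to C1. C3 is the other ring carbon bonded to the oxygen. It is a methylene carbon: it holds H3 and another hydrogen, and its one carbon neighbour is C2. C2 and C7 are the two ends of the double bond, and each of them carries one hydrogen and no other group. The ring oxygen therefore stands between the two carbons that give up a hydrogen, and the double bond stands on the opposite side of the ring, between C7 and C2.

What happens to the ring as drawn? C1-C7 rises to a double bond, C2-C3 rises to a double bond, and C7-C2 drops to a single bond. The ring keeps all five of its atoms, and its two bonds to the oxygen stay single as drawn. C1 now has three neighbours, the ring oxygen, C7 and the benzene ring, and it is a stereocentre no longer. C3 keeps one hydrogen, and C2 and C7 keep theirs. The benzene ring and its ester group stay as they were, and the furan is attached through C1, a carbon next to the ring oxygen.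

Energies are electronic, at B3LYP-D3(BJ)/def2-SVP in the gas phase, counted from the minimum at the reactant end of the path; how far a bond has come means the share made of its change in Wiberg bond order between the path's two ends. This step's barrier is 48.2 kcal/mol and its reaction energy +5.8 kcal/mol. The saddle point has H1-H3 at 1.07 Å (bond order 0.40), H1-C1 at 1.52 Å (bond order 0.45) and C3-H3 at 1.46 Å (bond order 0.49). At the saddle point the three forming and breaking bonds have come 46% of their way on the mean; its class, 128 steps computed alike, has a median of 47%, with eight of ten from 45% to 55%: this step lies at the lower edge of that span. Of these steps the half with a reaction energy of +10.1 kcal/mol or under has its saddle points at a median of 45%, the other half at 48%: in this class the bonds have come less far at the saddle points of the less uphill steps; this step is of the less uphill half. Three classes, computed alike and ordered by their median reaction energies, each with that median and, behind it, the median of how far the bonds have come at its saddle points: 118 steps of the kind a 1,3-dipolar cycloaddition of a nitrile oxide to an alkyne: -76.2 kcal/mol, 18%; 68 steps of the kind a [2+2] cycloaddition of two ketenes to a cyclobutane-1,3-dione: -27.8 kcal/mol, 39%; this step's own class, 128 steps: +10.1 kcal/mol, 47%.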